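I start with `N[CH:7]1[C:6](=O)[C:2]2(N)[CH2:5][C:4]12O` and read what sits where. C7 bears an amino group and a hydrogen. C6 is the carbonyl carbon. C2 bears an amino group, C4 a hydroxyl group, and C5 is a methylene. C7, C6, C2 and C4 make a four-membered ring. C2, C5 and C4 make a three-membered ring. The two rings share the C4-C2 bond.

Now the product, `N/[CH:7]=[C:4](/O)[C:6](=O)[C:2](N)=[CH2:5]`. It is an open chain. I go bond by bond. C6-C7 breaks. C4-C2 breaks. C4-C5 breaks. C6-C4 forms. That leaves C4 attached to C7 and C6, with its hydroxyl group kept. C4-C7 rises to a double bond. C2-C5 rises to a double bond. The carbonyl carbon C6 keeps C2 and exchanges C7 for C4. Three bonds break and one forms, all in the same step.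

What does such a reshuffle cost? And what does each level say of the same climb? I fix the convention now: energies are given in electronic energy at B3LYP-D3(BJ)/def2-SVP in the gas phase, unless something else is named, and a barrier is counted from the minimum at the reactant end of the path. The saddle point and the minima on both sides were optimised at B3LYP-D3(BJ)/def2-SVP; every other level is a single point on those geometries.

For the climb at the geometry's own level, the calculation finds a barrier of 69.6 kcal/mol in electronic energy above the minimum at the reactant end of the path at B3LYP-D3(BJ)/def2-SVP in the gas phase. The end of the path lies at a -28.4 kcal/mol reaction energy in electronic energy between the minima at the two ends of the path at B3LYP-D3(BJ)/def2-SVP in the gas phase.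

Next level by name. Here I get a barrier of 75.5 kcal/mol in electronic energy above the minimum at the reactant end of the path at M06-2X/def2-TZVP//B3LYP-D3(BJ)/def2-SVP in the gas phase. As for the shift, in electronic energy in the gas phase, the change from B3LYP-D3(BJ)/def2-SVP to M06-2X/def2-TZVP//B3LYP-D3(BJ)/def2-SVP raises the barrier, counted from the minimum at the reactant end of the path, by 5.9 kcal/mol. The two minima are separated by a -20.0 kcal/mol reaction energy in electronic energy between the minima at the two ends of the path at M06-2X/def2-TZVP//B3LYP-D3(BJ)/def2-SVP in the gas phase.

Then the third level. The computed result is a barrier of 76.2 kcal/mol in electronic energy above the minimum at the reactant end of the path at ωB97M-V/def2-TZVP//B3LYP-D3(BJ)/def2-SVP in the gas phase. The ends of the path give a -18.5 kcal/mol reaction energy in electronic energy between the minima at the two ends of the path at ωB97M-V/def2-TZVP//B3LYP-D3(BJ)/def2-SVP in the gas phase. As for the shift against the geometry's own level, in electronic energy in the gas phase, the change from B3LYP-D3(BJ)/def2-SVP to ωB97M-V/def2-TZVP//B3LYP-D3(BJ)/def2-SVP raises the barrier, counted from the minimum at the reactant end of the path, by 6.6 kcal/mol.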